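How does this step go, and what does it cost: `C=C1[C@@:4]2([CH2:5]C[C@@H]3[C@](C1)(C2)[C@H](c1c3ccc(O/C=C/C(OC)=O)c1C)C(OC)=O)[O:8][C:9](=[O:7])C>>C1[C@H]2c3ccc(O/C=C/C(OC)=O)c(c3[C@H](C(OC)=O)[C@@]32CC([C:4](C3)=[CH:5]1)=C)C.[C:9](C)([OH:7])=[O:8]`?

Begin with the bonds that the drawing demands. O7-H5 forms, C4-O8 breaks and C5-H5 breaks. As drawn, the step is a loss of acetic acid from an acetate.

Now read the atoms around those bonds. C4 is a ring carbon that carries the acetate oxygen O8 and the carbon bearing the exocyclic methylene group, and it has no hydrogen of its own. C5 is the ring methylene next to C4, and H5 is one of its two hydrogens. O7 is the carbonyl oxygen of the same acetate, bonded to C9. So one acetate holds both the oxygen that parts from the ring and the oxygen that receives the hydrogen.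

The drawing shows further changes. C9-O7 drops to a single bond, O8-C9 becomes double, and C4-C5 turns into a double bond.

That leaves open questions for the transition state. How stretched is C4-O8 there? Does H5 sit nearer to O7 or to C5?

In the reactant, the computed structure shows a C4-O8 length of 1.44 Å in the path's first minimum and C5-H5 at 1.09 Å in the path's first minimum. The saddle point shows lengths of 1.16 Å for O7-H5 and 1.98 Å for C4-O8 and 1.48 Å for C5-H5. On the product side, acetic acid has O7-H5 at 0.98 Å at the product end.

Lengths alone leave us asking how much of each bond remains, so turn to the bond orders: the Wiberg bond orders stem from GFN2-xTB. The three bonds we began with carry a bond order of 0.52 for O7-H5 at the saddle, a bond order of 0.27 for C4-O8 and a bond order of 0.31 for C5-H5. The two bonds at C9 show a bond order of 1.35 for C9-O7 and a bond order of 1.55 for O8-C9. In the ring, the computed structure has a bond order of 1.38 for C4-C5.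

How high is this saddle point, and where do the products lie? Coordinates and energies were taken from a neural network potential, OrbMol v2. The potential stands in for ωB97M-V with def2-TZVPD. The electronic energies were corrected by a small network taught on related steps at the potential's target DFT level. Here gas-phase free energy (1 atm, 298 K, low modes after Grimme) is meant, measured from the reactant-side minimum. For this step the computation yields a barrier that comes to 51.0 kcal/mol. The products come with a reaction energy of 34.7 kcal/mol between the minima at either end, the products lying together as one complex. The barrier belongs to one starting conformer. Thermal terms stem from the uncorrected potential.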